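How much does the barrier of this step depend on the level of theory?

Let us begin with the structures and come to the levels afterwards. The reaction as drawn is `Fc1cc(F)c[n:5]c1.CC(C)[C:6](=[O:8])[O:3][OH:1]>>Fc1cc(F)c[n+:5]([O-:1])c1.CC(C)[C:6]([OH:8])=[O:3]`. N5 is the nitrogen of a six-membered ring. The two ring carbons bonded to it carry hydrogen, and the carbon beyond each of them carries a fluorine. In the other molecule, O1 holds H1 and is bonded to O3. O3 is bonded to C6, which also carries the doubly bonded O8 and an isopropyl group.

Now compare the two sides. N5-O1 forms and O1-O3 breaks. O1-H1 breaks and H1-O8 forms. C6-O8 drops to a single bond and O3-C6 rises to a double bond. In the product, N5 has a formal positive charge and O1 a formal negative one. So O1 has passed to the ring nitrogen, and H1 has passed to O8. The step drawn here, read from left to right, is an oxidation of a pyridine at nitrogen to its N-oxide by a peracid.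

The saddle point and the minima on both sides were optimised at B3LYP-D3(BJ)/def2-SVP, and the other two levels are single points on those structures. That leaves several open questions. How high is the barrier at the level of the optimisation? What does a different basis set do to it, and what does a different functional do? And what energy does each level give for the whole step?

For what follows, the level is B3LYP-D3(BJ)/def2-SVP in the gas phase, the energies are given in electronic energy and a barrier is counted from the separated molecules, unless something else is named. Start with the basis set: set against B3LYP-D3(BJ)/def2-SVP, B3LYP-D3(BJ)/def2-TZVP//B3LYP-D3(BJ)/def2-SVP raises the barrier, counted from the separated molecules, by 2.0 kcal/mol; both barriers are in electronic energy in the gas phase. Then turn to the functional: set against B3LYP-D3(BJ)/def2-SVP, PBE0-D3(BJ)/def2-SVP//B3LYP-D3(BJ)/def2-SVP raises the barrier, counted from the separated molecules, by 3.3 kcal/mol; both barriers are in electronic energy in the gas phase.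

Now to the barriers themselves: one set of structures, the saddle point and the minima on both sides as optimised at B3LYP-D3(BJ)/def2-SVP, gives a barrier in electronic energy above the separated molecules in the gas phase of 15.9 kcal/mol at B3LYP-D3(BJ)/def2-SVP, 17.9 kcal/mol at B3LYP-D3(BJ)/def2-TZVP and 19.2 kcal/mol at PBE0-D3(BJ)/def2-SVP.

The whole step, from one side to the other, has its own number at each level. The calculation arrives at a reaction energy that comes to -23.4 kcal/mol between the separate, relaxed molecules of the two sides, in electronic energy at B3LYP-D3(BJ)/def2-SVP in the gas phase. Beside that stands a reaction energy that comes to -22.0 kcal/mol between the separate, relaxed molecules of the two sides, in electronic energy at B3LYP-D3(BJ)/def2-TZVP//B3LYP-D3(BJ)/def2-SVP in the gas phase. The third entry is a reaction energy that comes to -25.4 kcal/mol between the separate, relaxed molecules of the two sides, in electronic energy at PBE0-D3(BJ)/def2-SVP//B3LYP-D3(BJ)/def2-SVP in the gas phase.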